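How high is the barrier between the pair of molecules on the left of this arrow and the pair on its right? Here is the step as drawn: `[NH2+:6]([C@@]([O-:9])(OC)C1(N)CCS(CC1)(=O)=O)CCC.[O:8]=[c:3]1[nH:1]cccc1>>[OH:9][C@](OC)(C1(N)CCS(CC1)(=O)=O)[NH:6]CCC.c1c[n:1][c:3]([OH:8])cc1`. The change drawn is a proton relay through 2-pyridone which converts a zwitterionic tetrahedral adduct into the neutral form.

Read the left side with me. In the substrate, N6 carries a propyl group, two hydrogens and a formal positive charge, and O9 carries a formal negative charge. Both sit on one tetrahedral carbon, which also bears a methoxy group and a ring carbon with an amino group. That ring has six members and holds a sulfonyl group. In the pyridone, N1 bears H1, and its neighbour C3 bears O8 as a carbonyl oxygen.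

What has to change? Two bonds form, O9-H1 and H6-O8, and two break, N6-H6 and N1-H1. O8-C3, a double bond as drawn, becomes a single bond in the product. On the right, N6 carries one hydrogen and no charge, O9 carries the former H1, and O8 carries the former H6. So the substrate gives H6 to the pyridone and receives H1 from it.

What do you want to know about the saddle point? How long are the four bonds there, and how far has each one changed? Begin with the two bonds that break: the optimised structure of the reactants has N6-H6 of length 1.04 Å at the path's reactant end and an N1-H1 distance of 1.05 Å at the start of the path.

Now the saddle point. Which of the two new oxygen-hydrogen bonds is shorter there? O9-H1 at the transition state, 1.15 Å, is shorter than H6-O8, 1.48 Å. And which of the two breaking bonds is shorter? N6-H6 at the transition state, 1.11 Å, is shorter than N1-H1, 1.34 Å.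

How far has each bond changed? GFN2-xTB gave the Wiberg bond orders. The two forming bonds come out as O9-H1 with a bond order of 0.50 at the saddle and H6-O8 with a bond order of 0.20. For the two breaking bonds you read N6-H6 with a bond order of 0.68 and N1-H1 with a bond order of 0.36. The carbon-oxygen bond of the pyridone stands at O8-C3 with a bond order of 1.38.

On the other side of the arrow, the computed structure has an O9-H1 distance of 0.99 Å at the path's product end and an H6-O8 distance of 1.00 Å at the product end.

Now the energies. Both energies and geometries were taken from a neural network potential, OrbMol v2. The measure is gas-phase free energy (1 atm, 298 K, low modes treated after Grimme), from the reactant-side minimum, if nothing else is said; at the start of the path the molecules lie together as a single complex. So what is the barrier? This step has a 1.0 kcal/mol barrier. And where does the step finish? The calculation yields a reaction energy of -3.1 kcal/mol between the path's two minima, with the products still together as one complex. The barrier belongs to a single starting conformer. The potential mimics ωB97M-V in def2-TZVPD. The energy of the saddle point was lowered by three tenths of a kcal/mol, a correction fitted to DFT on related steps.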